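`CC(=O)N[c:1]1o[cH:5][cH:2][cH:7]1.COC(=O)OC[CH:4]=[O:9]`

Look at the ring of six reacting atoms at the saddle point, C1, C7, C2, C5, C4 and O9, in this step: `CC(=O)N[c:1]1o[cH:5][cH:2][cH:7]1.COC(=O)OC[CH:4]=[O:9]>>COC(=O)OC[C@@H:4]1[C@@H:5]2O[C@@:1](NC(C)=O)([CH:7]=[CH:2]2)[O:9]1`. The transition state is exo. What do you have on the left? There is `CC(=O)N[c:1]1[cH:7][cH:2][cH:5]o1`, a five-membered ring with its oxygen between C1 and C5 and an amide nitrogen on C1, and there is `COC(=O)OC[CH:4]=[O:9]`, whose aldehyde group holds C4 and O9. Now read across to the product. C5-C4 forms, and C1-O9 forms. C4-O9 drops to a single bond, C5-C2 and C7-C1 each drop to a single bond, and C2-C7 rises to a double bond.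

As drawn, from left to right, this step is a hetero-Diels-Alder reaction of a diene with a heterodienophile.

Where do the structures come from? The saddle point and the minima on both sides were optimised at B3LYP-D3(BJ)/def2-SVP, and every other level in this case is a single point on those structures. So you have three questions. How high is the barrier at each level? What sign does the reaction energy take at each? How far does each barrier lie from the one at the geometry's own level?

Unless something else is named, barriers are counted from the separated molecules and given in electronic energy, in the gas phase, at B3LYP-D3(BJ)/def2-SVP.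

Start at the geometry's own level, where the calculation gives a barrier that comes to 9.2 kcal/mol in electronic energy above the separated molecules at B3LYP-D3(BJ)/def2-SVP in the gas phase. Between the two sides you find a -1.7 kcal/mol reaction energy in electronic energy between the separate, relaxed molecules of the two sides at B3LYP-D3(BJ)/def2-SVP in the gas phase.

Now stay with the same functional and change the basis set. The next single point brings a barrier that comes to 8.5 kcal/mol in electronic energy above the separated molecules at B3LYP-D3(BJ)/6-31G(d)//B3LYP-D3(BJ)/def2-SVP in the gas phase. For the two sides you get a -3.3 kcal/mol reaction energy in electronic energy between the separate, relaxed molecules of the two sides at B3LYP-D3(BJ)/6-31G(d)//B3LYP-D3(BJ)/def2-SVP in the gas phase. And the shift? From B3LYP-D3(BJ)/def2-SVP to B3LYP-D3(BJ)/6-31G(d)//B3LYP-D3(BJ)/def2-SVP the barrier, counted from the separated molecules, moves by 0.7 kcal/mol: the two values count as about the same; both barriers are in electronic energy in the gas phase.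

One further basis set remains for this functional. Here the calculation has a barrier that comes to 16.8 kcal/mol in electronic energy above the separated molecules at B3LYP-D3(BJ)/def2-TZVP//B3LYP-D3(BJ)/def2-SVP in the gas phase. The two sides now stand at a 5.3 kcal/mol reaction energy in electronic energy between the separate, relaxed molecules of the two sides at B3LYP-D3(BJ)/def2-TZVP//B3LYP-D3(BJ)/def2-SVP in the gas phase. Look at the sign of that number, and then at the shift: from B3LYP-D3(BJ)/def2-SVP to B3LYP-D3(BJ)/def2-TZVP//B3LYP-D3(BJ)/def2-SVP the barrier, counted from the separated molecules, rises by 7.6 kcal/mol; both barriers are in electronic energy in the gas phase.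

Now change the functional and keep that last basis set. This single point brings a barrier that comes to 13.1 kcal/mol in electronic energy above the separated molecules at PBE0-D3(BJ)/def2-TZVP//B3LYP-D3(BJ)/def2-SVP in the gas phase. Across the step you read a -3.6 kcal/mol reaction energy in electronic energy between the separate, relaxed molecules of the two sides at PBE0-D3(BJ)/def2-TZVP//B3LYP-D3(BJ)/def2-SVP in the gas phase. What is the shift this time? From B3LYP-D3(BJ)/def2-SVP to PBE0-D3(BJ)/def2-TZVP//B3LYP-D3(BJ)/def2-SVP the barrier, counted from the separated molecules, rises by 3.9 kcal/mol; both barriers are in electronic energy in the gas phase.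

One functional remains, on the same basis set. On those same structures you find a barrier that comes to 14.6 kcal/mol in electronic energy above the separated molecules at ωB97M-V/def2-TZVP//B3LYP-D3(BJ)/def2-SVP in the gas phase. For the two sides it comes with a -5.3 kcal/mol reaction energy in electronic energy between the separate, relaxed molecules of the two sides at ωB97M-V/def2-TZVP//B3LYP-D3(BJ)/def2-SVP in the gas phase. And the last shift? From B3LYP-D3(BJ)/def2-SVP to ωB97M-V/def2-TZVP//B3LYP-D3(BJ)/def2-SVP the barrier, counted from the separated molecules, rises by 5.4 kcal/mol; both barriers are in electronic energy in the gas phase.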